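On the left of `CC[C@H:5]([CH:8]=[CH2:1])[S:7][C:3]#[N:6]>>CC/[CH:5]=[CH:8]\[CH2:1][N:6]=[C:3]=[S:7]`, C5 carries an ethyl group and a hydrogen and is bonded to S7 and to C8. C8 stands in a double bond to C1, a methylene end. S7 carries the cyano group, in which C3 is triple-bonded to N6. On the right, the ethyl group still stands on C5, which is now double-bonded to C8, and C1 is bonded to N6, the nitrogen of the isothiocyanate group.

Which bonds must change? The new bond N6-C1 forms and S7-C5 breaks, while C8-C1 drops to a single bond, C3-N6 drops to a double bond, and C5-C8 and S7-C3 each rise to a double bond. As drawn, from left to right, this step is a [3,3]-sigmatropic rearrangement of an allylic cyanate or thiocyanate to an isocyanate or isothiocyanate. At the transition state the reacting atoms form a ring of six atoms: C5, C8, C1, N6, C3 and S7.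

What should one expect from these structures alone? The forecaster reasoned that the long and weak S7-C5 bond would stretch considerably before N6-C1 shortens. The forecaster judged that the cyclic rearrangement would keep the transition state central. The whole process should run as a single stage through one transition state, with no intermediate on the path. The forecaster argued that the weak carbon-sulfur bond and the ethyl group on C5 should keep the barrier in check. The forecaster expected the pull toward the isothiocyanate to do the same.

Now the path itself. For the numbers that come next, the level is B3LYP-D3(BJ)/def2-SVP in the gas phase, the energies are given in electronic energy and a barrier is counted from the minimum at the reactant end of the path, unless something else is named. Bond orders are Wiberg bond orders in the IAO basis and charges are IAO charges.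

On the climb, the bonds to watch are N6-C1 and S7-C5. Once 26% of the stretch of the path in which the bonds change lies behind, the electronic energy at B3LYP-D3(BJ)/def2-SVP in the gas phase has come to 13.2 kcal/mol above the minimum at the reactant end of the path; N6-C1 measures 2.54 Å (bond order 0.09), S7-C5 measures 2.35 Å (0.57).

Do N6-C1 and S7-C5 change together or one after the other? The blind forecast that S7-C5 would change before N6-C1 along the path holds: along the path N6-C1 lags behind S7-C5. In figures, S7-C5 has made half of its change by 37% of the stretch of the path in which the bonds change, and N6-C1 has made half of its change by 64% of that stretch.

How many stages does the path have? The blind forecast that the path would run in one stage holds: the path has a single stage.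

Where does the transition state lie? The transition state lies at 52% of the stretch of the path in which the bonds change. The blind forecast that the transition state would be central holds: the two forming and breaking bonds have made 49% of their change in bond order at the transition state, on average: by that measure (under 40% early, over 60% late) it is central; where it lies on the way, in per cent of the stretch, is another measure.

How high is the barrier? The calculation gives a barrier of 26.0 kcal/mol at ωB97M-V/def2-TZVP//B3LYP-D3(BJ)/def2-SVP in the gas phase, in electronic energy, above the minimum at the reactant end of the path. Beside it stands a barrier of 17.4 kcal/mol at B3LYP-D3(BJ)/def2-SVP in the gas phase, in electronic energy, above the minimum at the reactant end of the path. The blind forecast of 23.0 kcal/mol for the barrier in electronic energy above the minimum at the reactant end of the path at B3LYP-D3(BJ)/def2-SVP in the gas phase proved 5.6 kcal/mol too high.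

At the saddle point the eye returns to N6-C1 and S7-C5: once 52% of the stretch of the path in which the bonds change lies behind, the electronic energy at B3LYP-D3(BJ)/def2-SVP in the gas phase has come to 17.4 kcal/mol above the minimum at the reactant end of the path; N6-C1 measures 2.16 Å (bond order 0.30), S7-C5 measures 2.66 Å (0.29). The path goes on beyond the point at 52% of that stretch: the energy there is still 28.6 kcal/mol above the minimum at the product end of the path. Overall the step comes to a reaction energy of -11.2 kcal/mol at B3LYP-D3(BJ)/def2-SVP in the gas phase, in electronic energy, between the minima at the two ends of the path. This step's reaction energy is better taken from ωB97M-V/def2-TZVP, which on the same geometries gives -3.3 kcal/mol.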